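Bonds to make in `C=C[N:7]=[N+:5]=[N-:8].COC(=O)C[C:2]#[C:3]C>>C=C[n:7]1[n:5][n:8][c:3](C)[c:2]1CC(=O)OC`: N7-C2 and N8-C3 form, and no bond breaks as drawn. N7 is the azide nitrogen that carries the vinyl group, N8 is the terminal nitrogen, and N5 stands between them. C2 carries the methylene of the ester side chain, C3 carries the methyl group, and the two are joined by the triple bond of the alkyne. The product has a five-membered ring running N7, N5, N8, C3, C2, with the vinyl group still on N7. As drawn, from left to right, this step is a 1,3-dipolar cycloaddition of an azide to an alkyne.

How high is the saddle point between these two partners? How far does that number differ from one level of theory to the next, and what about the reaction energy?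

Geometry comes first: the saddle point and the minima on both sides were optimised at B3LYP-D3(BJ)/def2-SVP, and every other level in these notes is a single point on those geometries. Unless something else is named, an energy here is an electronic energy at B3LYP-D3(BJ)/def2-SVP in the gas phase and a barrier is counted from the separated molecules. For the azide and the alkyne the calculation finds a barrier of 12.6 kcal/mol at B3LYP-D3(BJ)/def2-SVP in the gas phase, in electronic energy, above the separated molecules. Going on to the product, it has a reaction energy of -72.0 kcal/mol at B3LYP-D3(BJ)/def2-SVP in the gas phase, in electronic energy, between the separate, relaxed molecules of the two sides. Every shift below is counted against that barrier.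

Note to self: take the basis set change on its own, then the other functionals.

With the functional kept and the basis set changed, the calculation on those geometries yields a barrier of 17.1 kcal/mol at B3LYP-D3(BJ)/def2-TZVP//B3LYP-D3(BJ)/def2-SVP in the gas phase, in electronic energy, above the separated molecules. For the whole reaction it yields a reaction energy of -64.1 kcal/mol at B3LYP-D3(BJ)/def2-TZVP//B3LYP-D3(BJ)/def2-SVP in the gas phase, in electronic energy, between the separate, relaxed molecules of the two sides. With B3LYP-D3(BJ)/def2-SVP as the reference, B3LYP-D3(BJ)/def2-TZVP//B3LYP-D3(BJ)/def2-SVP gives a barrier, counted from the separated molecules, that is 4.5 kcal/mol higher, in electronic energy in the gas phase.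

Now keep that basis set and swap the functional. On the same geometries the saddle point comes with a barrier of 22.7 kcal/mol at M06-2X/def2-TZVP//B3LYP-D3(BJ)/def2-SVP in the gas phase, in electronic energy, above the separated molecules. The product side comes with a reaction energy of -67.9 kcal/mol at M06-2X/def2-TZVP//B3LYP-D3(BJ)/def2-SVP in the gas phase, in electronic energy, between the separate, relaxed molecules of the two sides. With B3LYP-D3(BJ)/def2-SVP as the reference, M06-2X/def2-TZVP//B3LYP-D3(BJ)/def2-SVP gives a barrier, counted from the separated molecules, that is 10.1 kcal/mol higher, in electronic energy in the gas phase.

Back to the basis set of the geometry, with another functional on it. Here the step has a barrier of 13.2 kcal/mol at PBE0-D3(BJ)/def2-SVP//B3LYP-D3(BJ)/def2-SVP in the gas phase, in electronic energy, above the separated molecules. The reaction itself has a reaction energy of -80.5 kcal/mol at PBE0-D3(BJ)/def2-SVP//B3LYP-D3(BJ)/def2-SVP in the gas phase, in electronic energy, between the separate, relaxed molecules of the two sides. With B3LYP-D3(BJ)/def2-SVP as the reference, PBE0-D3(BJ)/def2-SVP//B3LYP-D3(BJ)/def2-SVP moves the barrier, counted from the separated molecules, by no more than 0.6 kcal/mol, in electronic energy in the gas phase: the two values count as about the same.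

The final level differs from the geometry's own in both functional and basis set. On the same geometries it gives a barrier of 19.4 kcal/mol at ωB97X-D/6-311+G(d,p)//B3LYP-D3(BJ)/def2-SVP in the gas phase, in electronic energy, above the separated molecules. For the reaction there is a reaction energy of -73.0 kcal/mol at ωB97X-D/6-311+G(d,p)//B3LYP-D3(BJ)/def2-SVP in the gas phase, in electronic energy, between the separate, relaxed molecules of the two sides. With B3LYP-D3(BJ)/def2-SVP as the reference, ωB97X-D/6-311+G(d,p)//B3LYP-D3(BJ)/def2-SVP gives a barrier, counted from the separated molecules, that is 6.8 kcal/mol higher, in electronic energy in the gas phase.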